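Look at the reaction as drawn, and read the groups straight off the structures: `CC[C:3]1=[C:1](C)[O:7][C:6](=[O:5])[C:10]1=[O:8]>>CC[C:3]([C:1](C)=[O:7])=[C:10]=[O:8].[C-:6]#[O+:5]`. What sits on the reacting atoms? On the left stands a five-membered ring, and you can walk round it: C3, C1, O7, C6, C10, and back to C3. C3 bears an ethyl group. C1 bears a methyl group. The ring's one carbon-carbon double bond joins C3 and C1. O7 is the ring oxygen, bonded to C1 and to C6. C6 carries O5 as a carbonyl oxygen, and C10 carries O8 as a second carbonyl oxygen. The two carbonyl carbons stand side by side in the ring, joined by C6-C10, and C10 is the neighbour of C3, the carbon with the ethyl group.

As drawn, from left to right, this step is a loss of carbon monoxide from a furan-2,3-dione to an alpha-oxoketene.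

Now, what has to happen to the bonds? Take the atoms one at a time. O7-C6 breaks, and C6-C10 breaks. Those are the two bonds that break, and both of them end at C6. C6 therefore leaves the ring with O5 as its one partner, and that pair is the small molecule on the right, `[C-:6]#[O+:5]`. C6-O5 rises to a triple bond. What becomes of the atoms that stay? C3, C1, O7 and C10 are now part of an open chain, `CC[C:3](=[C:10]=[O:8])[C:1](C)=[O:7]`. O7-C1 rises to a double bond, and the former ring oxygen is now a ketone oxygen on C1. C1 still bears its methyl group, so the two together with O7 make an acetyl group. C3-C1 drops to a single bond. C10-C3 rises to a double bond. C10 keeps O8, and C3, C10 and O8 form the ketene unit. And what does C3 hold in the product? It holds its ethyl group, the acetyl group through C1, and the double bond to C10.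

A bond's progress is the share made of its change in Wiberg bond order from end to end of the path; the energies, electronic, in the gas phase, at B3LYP-D3(BJ)/def2-SVP, count from the minimum at the reactant end of the path. 32.1 kcal/mol is the barrier, +22.4 kcal/mol the reaction energy. At the saddle point O7-C6 measures 2.11 Å (bond order 0.22) and C6-C10 measures 2.13 Å (bond order 0.31). There the two breaking bonds have come 71% of their way on the mean; in its class, 158 steps computed alike, the median is 69% and eight of ten lie between 65% and 74%: this step lies inside that span. Of these steps the half with a reaction energy of +18.8 kcal/mol or under has its saddle points at a median of 67%, the other half at 72%: in this class the bonds have come less far at the saddle points of the less uphill steps; this step is of the more uphill half. Three classes computed alike, in the order of their median reaction energies, each with that median and with the median of how far the bonds have come at its saddle points: 166 steps of the kind an intramolecular Diels-Alder reaction: -36.3 kcal/mol, 35%; 43 steps of the kind a retro-Diels-Alder loss of an alkene from a bicyclooctadiene to an arene: -10.3 kcal/mol, 50%; this step's own class, 158 steps: +18.8 kcal/mol, 69%. In 78 of every 100 steps of this step's class the bond that stands in O7-C6's place is further along at the saddle point than the one in C6-C10's, in 0 the other way round; in 22 the two are level or no call can be made; for this step no call can be made. A next step of this step's class has 5 points to allow for around the class's median: eight of ten or more of its steps keep within that; less far the less uphill that next step is.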